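Here is our step for today: `C[C:5](=[CH2:9])[C:8](F)=[CH2:3].COC(OC)[CH:4]=[O:2]>>COC(OC)[C@H:4]1[CH2:9][C:5](C)=[C:8](F)[CH2:3][O:2]1`. The forecaster thought at once about the ends of the two molecules: which end should reach for which? The step drawn here, read from left to right, is a hetero-Diels-Alder reaction of a diene with a heterodienophile. To name the players, partner A is `[CH2:9]=[C:5](C)[C:8](=[CH2:3])F`, which bears C3, C5, C8 and C9, and partner B is `COC([CH:4]=[O:2])OC`, which bears O2 and C4. Now read the drawing with me. Two bonds form, C9-C4 and C3-O2, and they close a ring of six atoms. C5-C8 rises to a double bond, while C9-C5, C8-C3 and C4-O2 each drop to a single bond.

Put yourself in the forecaster's seat, with the drawing and nothing else. The forecaster reasoned that the aldehyde carbon C4 should be the electrophilic end of its molecule. It thought the two alkoxy groups on the neighbouring carbon would sharpen that a little, since they should withdraw inductively. What about the other molecule? The forecaster argued that C9 should be the nucleophilic end, because bonding there would leave developing positive character on C5. The forecaster expected the methyl group on C5 and the fluorine on C8 to help carry that charge, but was probably mistaken about the fluorine, which sits on the middle carbon of the developing allyl cation and cannot share the charge by resonance. It judged C3 to be the poorer nucleophile, and it thought the carbonyl oxygen O2 the less reactive end of the aldehyde. From this you would expect an uneven transition state: C9-C4 should be the shorter forming bond, and C3-O2 should be the longer. And the height of the climb? The forecaster judged that neither molecule was strongly activated. It reasoned that the alkoxy groups and the fluorine should lower the barrier somewhat. The forecaster concluded that the transition state should sit at a central position along the path, with one bond largely made and the other only partly formed.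

Let us leave the drawing there and open the calculation. The path runs in one stage. Take the carbon-carbon bond to begin with: the optimised saddle point has a C9-C4 distance of 2.03 Å at the transition state. The forecast of 2.05 Å for C9-C4 was 0.02 Å too long, which counts as a hit. Now the carbon-oxygen bond, where the same structure has a C3-O2 distance of 2.05 Å. The forecast of 2.35 Å for C3-O2 was 0.30 Å too long. For scale, the finished ring has a C9-C4 distance of 1.55 Å at the product end of the path and a C3-O2 distance of 1.42 Å.

Next, the bonding itself. For what follows, the bond orders are of Wiberg's kind, in the IAO basis and the charges are IAO charges. The two new bonds show a bond order of 0.48 for C9-C4 at the transition state and a bond order of 0.34 for C3-O2. Along the four-carbon chain the structure has a bond order of 1.33 for C5-C8, a bond order of 1.38 for C9-C5 and a bond order of 1.46 for C8-C3. The old carbonyl bond stands at a bond order of 1.44 for C4-O2. Where does that leave the saddle point on the path? C9-C4 stands at 48% of its change in bond order, and C3-O2 stands at 35% of its change in bond order. The two forming bonds have made 42% of their change in bond order on average. Across the two new bonds the structure has a synchronicity of 0.84 at the transition state. The blind forecast that the transition state would be central holds: this is a central transition state.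

Now you are ready for energies. Unless something else is named, barriers are counted from the separated molecules and given in electronic energy, in the gas phase, at B3LYP-D3(BJ)/def2-SVP. What does it cost to bring the two molecules to this geometry? The calculation has an electronic distortion energy of partner A of 24.6 kcal/mol at B3LYP-D3(BJ)/def2-SVP in the gas phase. Beside it stands an electronic distortion energy of partner B of 15.5 kcal/mol at B3LYP-D3(BJ)/def2-SVP in the gas phase. Then, with the two distorted molecules in contact, comes an electronic interaction energy of -23.3 kcal/mol between the two distorted partners at the transition state at B3LYP-D3(BJ)/def2-SVP in the gas phase. And the step as a whole? It carries a -31.5 kcal/mol reaction energy between the separate, relaxed molecules of the two sides, in electronic energy at B3LYP-D3(BJ)/def2-SVP in the gas phase. Last, how high is the saddle point itself? The answer is a barrier of 16.7 kcal/mol above the separated molecules, in electronic energy at B3LYP-D3(BJ)/def2-SVP in the gas phase. The blind forecast of 22.0 kcal/mol for the barrier in electronic energy above the separated molecules at B3LYP-D3(BJ)/def2-SVP in the gas phase was 5.3 kcal/mol too high. The transition state computed for this step is the exo one. B3LYP-D3(BJ)/def2-SVP puts this step's barrier too low: on the same geometries ωB97M-V/def2-TZVP gives 23.9 kcal/mol.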